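Bonds to make and break, read from `[CH:3]#[N+:9][NH-:4].Fc1ccc([CH:1]=[O:2])cc1>>Fc1ccc([C@@H:1]2[NH:4][N:9]=[CH:3][O:2]2)cc1`: C3-O2 and N4-C1 are the two to make, and no atom loses a partner outright.

The step drawn here, read from left to right, is a 1,3-dipolar cycloaddition of a nitrile imine to a carbonyl group.

Left side, one molecule: an open chain of three heavy atoms, with C3 triple-bonded to N9 and N9 singly bonded to N4. C3 carries one hydrogen. N4 carries one hydrogen and the negative formal charge, and N9 has the positive one. The other molecule is para-fluorobenzaldehyde: C1 is the aldehyde carbon, double-bonded to O2, and it bears one hydrogen and the para-fluorophenyl ring.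

Right side: a single neutral molecule, carrying no formal charges. C3-N9 drops to a double bond. O2-C1 drops to a single bond. The product's five-membered ring runs C1, N4, N9, C3, O2 and back to C1, with two carbons, two nitrogens and one oxygen in it. C1 is a stereocentre in the product, drawn with a defined configuration, and its four substituents are hydrogen, O2, N4 and the aryl ring. C3 sits between O2 and N9 and bears one hydrogen.

Electronic energies in the gas phase are used throughout; a reaction energy is the difference between the separate, relaxed molecules of the two sides; both levels are run on one set of geometries, from B3LYP-D3(BJ)/def2-SVP.

The reaction energy of this step is -51.2 kcal/mol at M06-2X/def2-TZVP, -53.0 kcal/mol at ωB97M-V/def2-TZVP; that is a shift of -1.8 kcal/mol.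

For this class (67 counted steps), shifts run from -2.9 kcal/mol to -1.3 kcal/mol in eight cases of ten, with a median of -2.0 kcal/mol; this step is among those counted and lies inside that span.

On a further step of the class, the estimate of the reaction energy at ωB97M-V/def2-TZVP is the value at M06-2X/def2-TZVP less 2.0 kcal/mol, with a margin of 0.9 kcal/mol, as far as that span reaches from the median; it is the shift's spread that the margin measures: how near either level comes to the true value is another matter.

On this step: -51.2 kcal/mol less 2.0 kcal/mol gives -53.2 kcal/mol, against -53.0 kcal/mol at ωB97M-V/def2-TZVP; the difference, 0.2 kcal/mol, is inside the margin.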